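At the reactant end of the path I have two separate molecules, and every bond is still the one in the drawing. One is pentafluorophenyl azide, `Fc1c(F)c(F)c([N:8]=[N+:9]=[N-:3])c(F)c1F`: the aryl ring hangs on N8, N9 sits in the middle of the chain of three nitrogens, and N3 is the nitrogen at the open end. The other is `O=C1OC(=O)[CH:5]=[CH:1]1`, a ring of five atoms, four carbons and one oxygen, with two carbonyl groups on it. The double bond of that ring joins C1 and C5, and each of these two carbons carries one of the carbonyl groups. What I want out of the pair is `O=C1OC(=O)[C@H:5]2[N:3]=[N:9][N:8](c3c(F)c(F)c(F)c(F)c3F)[C@@H:1]12`.

The step drawn here, read from left to right, is a 1,3-dipolar cycloaddition of an azide to an alkene.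

Reading the two sides against each other, two bonds form: N8-C1 and N3-C5. That closes a new ring through N8, N9, N3, C5 and C1, and this ring shares C1-C5 with the old one. In the drawing C1-C5 drops to a single bond, and N8-N9 drops to a single bond as well. The pentafluorophenyl ring stays on N8. What is open for me is the height of the climb and the timing of the two new bonds.

By bond order is meant the Wiberg bond order in the IAO basis, by charge the IAO charge. Unless something else is named, barriers are counted from the complex of the two partners and given in electronic energy, in the gas phase, at B3LYP-D3(BJ)/def2-SVP.

Now to the gap between N8 and C1 and the gap between N3 and C5, the two contacts I care about. The point at 25% of the stretch of the path in which the bonds change has an electronic energy at B3LYP-D3(BJ)/def2-SVP in the gas phase of 12.2 kcal/mol above the complex of the two partners, with 2.27 Å for N8-C1 (bond order 0.16), 2.38 Å for N3-C5 (0.15).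

Where does the transition state lie? 50% of the stretch of the path in which the bonds change lies before the transition state. Judged by how far the bond changes have come, the transition state is early.

How high is the climb to that saddle point? The calculation gives a barrier of 16.5 kcal/mol in electronic energy above the complex of the two partners at B3LYP-D3(BJ)/def2-SVP in the gas phase. Beside it stands a barrier of 20.0 kcal/mol in electronic energy above the complex of the two partners at ωB97M-V/def2-TZVP//B3LYP-D3(BJ)/def2-SVP in the gas phase.

For anybody planning around this step, the timing of the ring closure is the next thing to settle. Do N3-C5 and N8-C1 change together or one after the other? Along the path N3-C5 and N8-C1 change together. Bond by bond, N3-C5 reaches half of its change at 57% of the stretch of the path in which the bonds change, and N8-C1 reaches half of its change at 58% of that stretch. Along the path the bonds change in one stage.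

Then back to N8-C1 and N3-C5, the two new bonds. The point at 97% of the stretch of the path in which the bonds change has an electronic energy at B3LYP-D3(BJ)/def2-SVP in the gas phase of 6.7 kcal/mol below the complex of the two partners, with 1.56 Å for N8-C1 (bond order 0.88), 1.59 Å for N3-C5 (0.90). From the point at 97% of that stretch the energy has 6.2 kcal/mol yet to fall to the minimum at the product end of the path. The step comes with a -12.9 kcal/mol reaction energy in electronic energy between the minima at the two ends of the path at B3LYP-D3(BJ)/def2-SVP in the gas phase.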